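The question is how high the barrier of this step is, and what that number depends on. In `FC(F)(F)c1cccc(/[CH:7]=[CH:4]/[O:2][CH2:9][C:6]#[CH:8])c1>>FC(F)(F)c1cccc([C@H:7]([CH:8]=[C:6]=[CH2:9])[CH:4]=[O:2])c1`, the aryl ring, with its trifluoromethyl group meta to the point of attachment, sits on C7, and C7 is double-bonded to C4. C4 carries O2, and O2 is bonded to the methylene carbon C9. C9 is bonded to C6, and C6 is triple-bonded to the terminal carbon C8. C7-C8 forms and O2-C9 breaks. In the same step, C4-O2 rises to a double bond, C7-C4 drops to a single bond, C9-C6 rises to a double bond and C6-C8 drops to a double bond. At the transition state the reacting atoms form a ring of six atoms.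

As drawn, from left to right, this step is a propargyl Claisen-type [3,3]-sigmatropic rearrangement to an allene.

The forecaster reasoned that the arene conjugation of the C7-C4 double bond should be given up, and that this should raise the barrier over that of an unsubstituted parent. It also reasoned that the linear alkyne should have to bend to reach the cyclic array. The forecaster judged the trifluoromethyl group too remote to change the barrier much. The forecaster reasoned that the new carbonyl group should pay for the step. It argued that the allene and the lost arene conjugation should hand back part of that gain. It concluded that the step should run downhill on balance.

The answer needs a convention: energies are given in electronic energy at ωB97M-V/def2-TZVP//B3LYP-D3(BJ)/def2-SVP in the gas phase, unless something else is named, and a barrier is counted from the reactant at its lowest located minimum. The calculation gives a 31.2 kcal/mol barrier in electronic energy above the reactant at its lowest located minimum at ωB97M-V/def2-TZVP//B3LYP-D3(BJ)/def2-SVP in the gas phase. The blind forecast of 28.0 kcal/mol for the barrier in electronic energy above the reactant at its lowest located minimum at ωB97M-V/def2-TZVP//B3LYP-D3(BJ)/def2-SVP in the gas phase lies 3.2 kcal/mol under the calculated value.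

The kind of energy comes next, and zero-point energy is its first term. With it the saddle point stands at a 29.2 kcal/mol barrier in electronic energy with zero-point energy above the reactant at its lowest located minimum at ωB97M-V/def2-TZVP//B3LYP-D3(BJ)/def2-SVP in the gas phase. Enthalpy brings a 28.9 kcal/mol barrier in enthalpy above the reactant at its lowest located minimum at ωB97M-V/def2-TZVP//B3LYP-D3(BJ)/def2-SVP in the gas phase. The free energy of activation is the difference in free energy between the transition state and the reactant, the quantity that enters the rate of the step. The harmonic treatment yields a 30.3 kcal/mol barrier in free energy (harmonic, 1 atm) above the reactant at its lowest located minimum at ωB97M-V/def2-TZVP//B3LYP-D3(BJ)/def2-SVP in the gas phase. Treating the low modes separately, with the standard state changed as well, yields a 29.8 kcal/mol barrier in free energy (low modes after Grimme, 1 M) above the reactant at its lowest located minimum at ωB97M-V/def2-TZVP//B3LYP-D3(BJ)/def2-SVP in the gas phase.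

The level of theory is the next thing to vary. Keeping the structures of the saddle point and of the minima on both sides as B3LYP-D3(BJ)/def2-SVP gave them, the barrier in electronic energy above the reactant at its lowest located minimum in the gas phase is 27.0 kcal/mol at B3LYP-D3(BJ)/def2-SVP, 32.8 kcal/mol at M06-2X/def2-TZVP, 30.7 kcal/mol at ωB97X-D/6-311+G(d,p), 33.1 kcal/mol at ωB97X-D/def2-SVP and 31.2 kcal/mol at ωB97M-V/def2-TZVP.

Continuum solvent enters at the end of the list. For the first solvent, going from the gas phase to the SMD (solvation model based on density) continuum model of toluene at B3LYP-D3(BJ)/def2-SVP, in electronic energy, moves the barrier, counted from the reactant at its lowest located minimum, by 0.2 kcal/mol, which counts as about the same. For the other solvent, going from the gas phase to the SMD (solvation model based on density) continuum model of acetonitrile at B3LYP-D3(BJ)/def2-SVP, in electronic energy, moves the barrier, counted from the reactant at its lowest located minimum, by 1.0 kcal/mol, which counts as about the same.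

The step leads on to the product. It shows a reaction energy of -20.2 kcal/mol in electronic energy between the minima at the two ends of the path at ωB97M-V/def2-TZVP//B3LYP-D3(BJ)/def2-SVP in the gas phase. The blind forecast of -14.0 kcal/mol for the reaction energy in electronic energy between the separate, relaxed molecules of the two sides at ωB97M-V/def2-TZVP//B3LYP-D3(BJ)/def2-SVP in the gas phase lies 5.5 kcal/mol over the calculated value.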